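`C1CCC([c:6]2[n:7][n:2][cH:5][n:9][n:3]2)C1.CO[C:11]#[CH:10]`

How do I read this step from its structures, and what should I allow for its barrier?

The bonds to be made are C5-C10 and C6-C11, in the reaction `C1CCC([c:6]2[n:7][n:2][cH:5][n:9][n:3]2)C1.CO[C:11]#[CH:10]>>CO[C:11]1=[CH:10][C@H:5]2[N:2]=[N:7][C@:6]1(C1CCCC1)[N:3]=[N:9]2`. As drawn, from left to right, this step is a Diels-Alder reaction of an azine with an alkyne. Take the azine `[cH:5]1[n:2][n:7][c:6](C2CCCC2)[n:3][n:9]1`. Its six-membered ring runs C6, N7, N2, C5, N9, N3 and back to C6, with four nitrogen atoms and two carbon atoms. The nitrogen atoms stand in two directly bonded pairs, N2 with N7 and N3 with N9. C5 bears a hydrogen atom, and C6 bears a cyclopentyl group through one of its ring carbons. The partner `[CH:10]#[C:11]OC` is a terminal alkyne: C10 bears a hydrogen atom, and C11 bears a methoxy group through its oxygen. The new bonds join the alkyne end that bears hydrogen to C5 and the end that bears the methoxy group to C6, the ring carbon with the cyclopentyl group. In the azine ring, C5-N9, C5-N2, N3-C6 and N7-C6 drop to single bonds, while N9-N3 and N2-N7 rise to double bonds. C10-C11 drops to a double bond. The product `CO[C:11]1=[CH:10][C@H:5]2[N:2]=[N:7][C@:6]1(C1CCCC1)[N:3]=[N:9]2` is bicyclic, with C5 and C6 as bridgeheads joined by three two-atom bridges: C10-C11, N2-N7 and N9-N3. C5 now bears hydrogen, N2, N9 and C10; C6 bears the cyclopentyl group, N3, N7 and C11.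

Gas phase, electronic energies, barriers from the separated molecules; the geometries come from B3LYP-D3(BJ)/def2-SVP. The barrier of this step: 22.0 kcal/mol at B3LYP/def2-SVP; 12.8 kcal/mol at B3LYP-D3(BJ)/def2-SVP; the move, -9.2 kcal/mol. The moves of 182 steps computed alike in its class have the median -9.1 kcal/mol; the middle eight tenths reach from -10.9 kcal/mol to -7.2 kcal/mol: this step lies inside that span. Take what B3LYP/def2-SVP gives for the barrier of a next step computed alike, add the class's median, and the result estimates the B3LYP-D3(BJ)/def2-SVP barrier within an allowance of 1.9 kcal/mol: in the class itself that held for eight of ten or more of the steps. With nothing added this step's barrier at B3LYP/def2-SVP lies 9.2 kcal/mol from the one at B3LYP-D3(BJ)/def2-SVP; the class's median brings it to 12.9 kcal/mol, which is 0.1 kcal/mol off: within the allowance. This step belongs to the 182 steps counted.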